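Exam question: follow the reaction `C[CH:9]=[N+:3]=[N-:8].C1CC1[C:6]#[CH:5]>>C[C@H:9]1[N:3]=[N:8][CH:5]=[C:6]1C1CC1` along its path from the reactant end to the product end, and state how high its barrier is.

Two bonds have to be made, C9-C6 and N8-C5. The drawing shows no bond that is lost outright; instead, C9-N3 drops to a single bond and C6-C5 drops to a double bond.

On the left stands `C[CH:9]=[N+:3]=[N-:8]`, a chain of three atoms running C9, N3, N8. C9 carries a methyl group and one hydrogen, N3 bears the formal positive charge and N8 bears the formal negative charge. The partner is `C1CC1[C:6]#[CH:5]`, a terminal alkyne: C5 carries one hydrogen, and C6 carries a cyclopropyl group, a ring of three carbon atoms. The two ends of the chain, C9 and N8, are the atoms that take up the two alkyne carbons: C9 bonds to C6, the carbon with the cyclopropyl group, and N8 bonds to C5, the carbon with the hydrogen. The result as drawn is `C[C@H:9]1[N:3]=[N:8][CH:5]=[C:6]1C1CC1`, a ring of five atoms running C9, N3, N8, C5, C6. In this ring C9 is a stereocentre holding the methyl group, and C6 holds the cyclopropyl group. The formal charges of the left side are gone.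

As drawn, from left to right, this step is a 1,3-dipolar cycloaddition of a diazo compound to an alkyne.

Unless the sentence names something else, read every energy as electronic energy at B3LYP-D3(BJ)/def2-SVP in the gas phase and every barrier as measured from the complex of the two partners. Bond orders are Wiberg bond orders in the IAO basis. The pairs to watch on the path are C9 with C6 and N8 with C5. For these two pairs, 2% into the stretch of the path in which the bonds change, the electronic energy at B3LYP-D3(BJ)/def2-SVP in the gas phase stands at 9.4 kcal/mol above the complex of the two partners; C9-C6 is 2.61 Å long (bond order 0.07), N8-C5 is 2.59 Å long (0.06).

Where does the transition state lie on this stretch? 31% of the stretch of the path in which the bonds change lies before the transition state.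

How high is it? The calculation gives a 16.5 kcal/mol barrier at B3LYP-D3(BJ)/def2-SVP in the gas phase, in electronic energy, above the complex of the two partners. Beside it stands an 18.4 kcal/mol barrier at ωB97M-V/def2-TZVP//B3LYP-D3(BJ)/def2-SVP in the gas phase, in electronic energy, above the complex of the two partners.

How far have the two forming bonds come at that saddle point? In the calculation, the two forming bonds have made 26% of their change in bond order at the transition state, on average: by that measure (under 40% early, over 60% late) it is early; where it lies on the way, in per cent of the stretch, is another measure. The path has a single stage.

The atoms to look at now are again C9 and C6, and N8 and C5. For these pairs, 99% into the stretch of the path in which the bonds change, the electronic energy at B3LYP-D3(BJ)/def2-SVP in the gas phase stands at 42.4 kcal/mol below the complex of the two partners; C9-C6 is 1.54 Å long (bond order 0.98), N8-C5 is 1.56 Å long (1.02). The path goes on beyond the point at 99% of that stretch: the energy there is still 9.4 kcal/mol above the minimum at the product end of the path. The step has a reaction energy of -51.8 kcal/mol at B3LYP-D3(BJ)/def2-SVP in the gas phase, in electronic energy, between the minima at the two ends of the path.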